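`C/[C:8](=[CH:2]/[C:1](C(F)(F)F)=[O:6])[O:3][Si:4](C)(C)C>>C[C:8](/[CH:2]=[C:1](/C(F)(F)F)[O:6][Si:4](C)(C)C)=[O:3]`

`C/[C:8](=[CH:2]/[C:1](CC#N)=[O:6])[O:3][Si:4](C)(C)C>>C[C:8](/[CH:2]=[C:1](/CC#N)[O:6][Si:4](C)(C)C)=[O:3]`

As drawn, from left to right, either reaction is a 1,5-shift of a silyl group between the two oxygens of a silyl enol ether of a 1,3-dicarbonyl compound.

The trifluoromethyl member and the cyanomethyl member share one frame. Each reactant carries a methyl group on C8, which is doubly bonded to C2 and singly bonded to O3, and O3 bears a trimethylsilyl group through Si4. C2 is a carbon with one hydrogen, joined to C1, and C1 is a carbonyl carbon doubly bonded to O6. In both reactions O6-Si4 forms and O3-Si4 breaks, so Si4 passes from one oxygen to the other. C2-C8 drops to a single bond and O6-C1 drops to a single bond, while C1-C2 rises to a double bond and C8-O3 rises to a double bond. The one changed group is the substituent on C1. In the trifluoromethyl member it is a carbon bearing three fluorine atoms; in the cyanomethyl member it is a methylene carbon bearing a cyano group. C1 keeps its bond to this group and is bonded to O6, the oxygen that receives Si4. Each product is a ketone at C8, where C8 carries the methyl group and O3, and a silyl enol ether at C1, where O6 carries the trimethylsilyl group and C1 retains the changed group.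

The numbers compared are electronic energies in the gas phase; gaps of 1.0 kcal/mol or less are left uncalled; either member's barrier starts from the reactant at its lowest located minimum; each structure is the one optimised at B3LYP-D3(BJ)/def2-SVP, whatever the level of its energy. The barriers at B3LYP/def2-SVP are 11.9 kcal/mol for the trifluoromethyl member and 9.7 kcal/mol for the cyanomethyl member; the gap is 2.2 kcal/mol, and the lower barrier is the cyanomethyl member's. The trifluoromethyl member's barrier stands at 11.5 kcal/mol and the cyanomethyl member's at 12.1 kcal/mol at B3LYP-D3(BJ)/def2-SVP; with 0.6 kcal/mol between the two, the barriers are too close to call. With the change of level the trifluoromethyl member's barrier moves by -0.4 kcal/mol and the cyanomethyl member's by +2.4 kcal/mol; the cyanomethyl member's barrier less the trifluoromethyl member's makes a gap of -2.2 kcal/mol before the change and of +0.6 kcal/mol after, a move of 2.8 kcal/mol. Across 42 counted pairs of 51 reactions in this class, a single barrier moves by a median of 0.3 kcal/mol, the gap of a pair by a median of 0.3 kcal/mol, signs left aside; eight of ten gaps stay within 0.6 kcal/mol; 15 of the pairs have a gap that is called at B3LYP/def2-SVP: at B3LYP-D3(BJ)/def2-SVP the order is kept in 13 of these, turned round in none and too close to call in 2; the count takes in this pair too. Where a further pair of the class comes in, carry the gap over from B3LYP/def2-SVP to B3LYP-D3(BJ)/def2-SVP unchanged and allow 0.6 kcal/mol, which covers eight cases of ten; the barriers themselves move no further in this class: 0.3 kcal/mol in the median against 0.3 kcal/mol; the 0.6 kcal/mol comes from the spread of the gaps' moves and says nothing of the error of either level. Worked on this pair: a move of 2.8 kcal/mol, beyond the allowance of 0.6 kcal/mol; the cyanomethyl member has the lower barrier at B3LYP/def2-SVP; at B3LYP-D3(BJ)/def2-SVP the two are too close to call.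

How often such an estimate holds was counted on some computed cases of the class; for further cases it may hold less often.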